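Every bond stays in place on both sides of this step, and the same drawing serves for the start and the end: `c1cccc(Cl)[c:2]1[NH:4][C:7]([C:1]1=[C:5](N(C)S(=O)(c2ccc(Cl)cc12)=O)O)=[O:3]` Your question was what it costs this amide to turn. The step is a turn about the carbon-nitrogen bond of an N-aryl amide. Read the moving part off the drawing: C7 carries O3 and joins C1, a carbon of the C1-C5 double bond in the sulfur-bearing ring, and C5 carries a hydroxyl. N4 carries H4 and joins C2 of a benzene ring, with a chlorine on the ring carbon beside C2. A neural network potential named OrbMol v2 provided energies and structures.

The forecaster saw only the drawing and the motion, and it began with the hydroxyl on C5, which it took to donate a strong hydrogen bond to O3. That contact, it argued, left O3 more electron-hungry, drew the nitrogen lone pair harder into C7 and gave C7-N4 extra double-bond character, so it placed the barrier at or slightly above that of an ordinary anilide. It let the ortho chlorine rest near H4 at the outset, with the aryl ring almost flat for a weak contact. At the saddle point it saw the lone pair turned away from the carbonyl, with the aryl ring giving a little back to nitrogen and the chlorine adding mild strain. For the finish it pictured the aryl group pushed against C1 and the benzo ring, a serious clash that forced the ring to twist and perhaps buckled the amide while the hydrogen bond survived. It therefore placed the finish well above the outset, and it expected C7-N4 to stretch at the top as the lone pair left.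

Now the turn itself, as the calculation traced it. The side of O3 is held by C2 at the outset and by H4 at the finish. The dihedral angle O3-C7-N4-H4 moves from about 175° through 60° at the top to about 10°, and the torsion O3-C7-N4-C2 is about -10° at the outset, -70° at the top and about -150° at the finish. At the top both groups on N4 lean toward O3, one on each face of the carbonyl plane. C7-N4 goes from 1.36 Å at the outset to 1.43 Å at the top and to 1.37 Å at the finish. The angle sum at N4 moves from 360° through about 340° at the top to 357°, while C7-O3 stays at 1.24 Å throughout. C7-C1 goes from 1.46 Å through 1.43 Å at the top to 1.46 Å. A turn about C1-C7 comes with the motion, and the twist about C1-C7 (zero when flat) reads about 5° at the top, against about 15° at the outset and about 30° at the finish. The group joined through N4-C2 turns as well. The potential was built to copy ωB97M-V in def2-TZVPD. Next come the energies along this same path. Numbers mean gas-phase electronic energy, counted from the starting form. The turn takes a climb of 13.2 kcal/mol to the saddle point. One initial conformer stands behind the barrier. The second minimum sits 7.8 kcal/mol above the first, and that leaves 5.4 kcal/mol for the reverse step. Just one of the two paths over the top was followed.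

Now the forecast meets these results. On the barrier the forecaster gave 18.0 kcal/mol, which is 4.8 kcal/mol too high. The forecast of 6.5 kcal/mol for the end minus the start came out 1.3 kcal/mol too low. The forecast of 1.43 Å for the axis at the transition state met the computed value.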